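`C[CH:4](C)[CH2:6][NH:7][CH2:3]C(=O)O`

A: Start with the ring of five reacting atoms at the saddle point: C4, C6, N7, C3 and H3. In `C[CH:4](C)[CH2:6][NH:7][CH2:3]C(=O)O` the chain runs from C4 to C6, then N7, then C3, and H3 sits on C3.

B: And H3 bridges the two ends?

A: Yes. C3-H3 breaks and C4-H3 forms, while C4-C6 breaks. C4 carries two methyl groups, so it leaves with the former H3 as `CCC`.

B: What remains of the amino acid?

A: `[O-]/C(O)=[CH:3]/[NH+:7]=[CH2:6]`. As drawn, C6-N7 rises to a double bond, as does the bond from C3 to the former acid carbon, the acid's C=O drops to a single bond, N7 bears a positive formal charge, and one oxygen of the former acid group bears a negative one. The whole step is `C[CH:4](C)[CH2:6][NH:7][CH2:3]C(=O)O>>C[CH2:4]C.[O-]/C(O)=[CH:3]/[NH+:7]=[CH2:6]`.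

B: Three bonds made or broken as drawn, and a charge-separated fragment. How high is the saddle point, and how much does the answer depend on the level chosen?

A: A convention comes before any energy: barriers are counted from the minimum at the reactant end of the path; unless something else is named they are given in electronic energy, in the gas phase, at B3LYP-D3(BJ)/def2-SVP. The saddle point and the minima on both sides were optimised at that level; every other level is a single point on those structures.

B: Then the geometry's own level to begin with.

A: For this hydrogen transfer with fragmentation the calculation finds a barrier of 85.9 kcal/mol in electronic energy above the minimum at the reactant end of the path at B3LYP-D3(BJ)/def2-SVP in the gas phase. Between the two ends of the path stands a 44.2 kcal/mol reaction energy in electronic energy between the minima at the two ends of the path at B3LYP-D3(BJ)/def2-SVP in the gas phase.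

B: Which level comes next, and what does it give?

A: The result is a barrier of 87.0 kcal/mol in electronic energy above the minimum at the reactant end of the path at B3LYP/def2-SVP//B3LYP-D3(BJ)/def2-SVP in the gas phase. Said from the other side, at B3LYP-D3(BJ)/def2-SVP, in electronic energy, the D3(BJ) dispersion term lowers the barrier, counted from the minimum at the reactant end of the path, by 1.1 kcal/mol. The reaction energy comes out as a 42.7 kcal/mol reaction energy in electronic energy between the minima at the two ends of the path at B3LYP/def2-SVP//B3LYP-D3(BJ)/def2-SVP in the gas phase.

B: And the third level, which differs in both functional and basis set?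

A: Here the same structures yield a barrier of 93.3 kcal/mol in electronic energy above the minimum at the reactant end of the path at ωB97M-V/def2-TZVP//B3LYP-D3(BJ)/def2-SVP in the gas phase. For the two minima this level has a 51.5 kcal/mol reaction energy in electronic energy between the minima at the two ends of the path at ωB97M-V/def2-TZVP//B3LYP-D3(BJ)/def2-SVP in the gas phase.

B: How does that barrier stand against the geometry's own level?

A: For this one saddle point, in electronic energy in the gas phase, the change from B3LYP-D3(BJ)/def2-SVP to ωB97M-V/def2-TZVP//B3LYP-D3(BJ)/def2-SVP raises the barrier, counted from the minimum at the reactant end of the path, by 7.4 kcal/mol.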